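Right, the bonds. I read them off `c1ccc([C:6]#[N+:7][CH2-:8])cc1.N#CC[C:3]#[CH:2]>>N#CC[C:3]1=[CH:2][CH2:8][N:7]=[C:6]1c1ccccc1`. C6-C3 forms. C8-C2 forms. Nothing is drawn as breaking. C3-C2 is a triple bond on the left and a double bond on the right, and so is C6-N7.

Now the atoms around them. C8 is the methylene end, bonded to N7, and it carries the formal negative charge. N7 carries the formal positive charge. C6 holds the phenyl ring. C2 is the terminal carbon of the alkyne, and C3 carries the cyanomethyl group. The product has a five-membered ring made of C3, C2, C8, N7 and C6.

As drawn, from left to right, this step is a 1,3-dipolar cycloaddition of a nitrile ylide to an alkyne.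

Next I pin down the geometry. The saddle point and the minima on both sides were optimised at B3LYP-D3(BJ)/def2-SVP. The other three levels are single points on those geometries. That leaves me with one saddle point and four levels. What does each of the other levels do to the barrier? How high is the barrier at each one? What is the reaction energy at each one? I take these one at a time.

Unless something else is named, an energy here is an electronic energy at B3LYP-D3(BJ)/def2-SVP in the gas phase and a barrier is counted from the separated molecules.

First comes the level that keeps the functional of the geometry's own level and has another basis set. Set against B3LYP-D3(BJ)/def2-SVP, B3LYP-D3(BJ)/def2-TZVP//B3LYP-D3(BJ)/def2-SVP raises the barrier, counted from the separated molecules, by 1.6 kcal/mol; both barriers are in electronic energy in the gas phase. Now I change both parts of the name. Set against B3LYP-D3(BJ)/def2-SVP, M06-2X/6-31G(d)//B3LYP-D3(BJ)/def2-SVP raises the barrier, counted from the separated molecules, by 1.3 kcal/mol; both barriers are in electronic energy in the gas phase. One level remains, and again both parts of its name are new. Set against B3LYP-D3(BJ)/def2-SVP, ωB97X-D/def2-TZVP//B3LYP-D3(BJ)/def2-SVP raises the barrier, counted from the separated molecules, by 4.1 kcal/mol; both barriers are in electronic energy in the gas phase.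

Now the barriers themselves, in that order. With the saddle point and the minima on both sides kept as optimised at B3LYP-D3(BJ)/def2-SVP, the barrier in electronic energy above the separated molecules in the gas phase comes to 2.1 kcal/mol at B3LYP-D3(BJ)/def2-SVP, 3.7 kcal/mol at B3LYP-D3(BJ)/def2-TZVP, 3.4 kcal/mol at M06-2X/6-31G(d) and 6.2 kcal/mol at ωB97X-D/def2-TZVP.

That settles the saddle point. I turn to the far end of the step, where both new bonds and the ring stand complete, and I keep the same order of levels. I start with a reaction energy that comes to -94.7 kcal/mol in electronic energy between the separate, relaxed molecules of the two sides at B3LYP-D3(BJ)/def2-SVP in the gas phase. Next stands a reaction energy that comes to -89.3 kcal/mol in electronic energy between the separate, relaxed molecules of the two sides at B3LYP-D3(BJ)/def2-TZVP//B3LYP-D3(BJ)/def2-SVP in the gas phase. Then I have a reaction energy that comes to -101.0 kcal/mol in electronic energy between the separate, relaxed molecules of the two sides at M06-2X/6-31G(d)//B3LYP-D3(BJ)/def2-SVP in the gas phase. The calculation closes with a reaction energy that comes to -97.4 kcal/mol in electronic energy between the separate, relaxed molecules of the two sides at ωB97X-D/def2-TZVP//B3LYP-D3(BJ)/def2-SVP in the gas phase.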